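Start with what sits on the reacting carbons. The ketene `O=[C:3]=[C:1](Cl)Cl` carries two chlorines on C1, and C3 next to it holds the oxygen. The alkyne `COC(=O)C[C:2]#[C:7]C(F)(F)F` has a trifluoromethyl group on C7; C2 carries a methylene, and that methylene leads on to a methyl ester. Drawn out, the change is `O=[C:3]=[C:1](Cl)Cl.COC(=O)C[C:2]#[C:7]C(F)(F)F>>COC(=O)C[C:2]1=[C:7](C(F)(F)F)[C:3](=O)[C:1]1(Cl)Cl`. As drawn, from left to right, this step is a [2+2] cycloaddition of a ketene with an alkyne to a cyclobutenone.

On the drawing, two bonds form: C1-C2 and C3-C7. So the carbon with the two chlorines ends up bonded to the carbon with the ester arm, and C3 ends up bonded to the carbon with the trifluoromethyl group. C1-C3 is double in the ketene and single in the product, and C7-C2 is triple in the alkyne and double in the product. The oxygen stays on C3 as a ketone, both chlorines stay on C1, and the trifluoromethyl group and the methylene stay on their carbons. The product has a four-membered ring. The ester arm itself is drawn unchanged.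

With the drawing read, the calculation can take over. For everything from here on, the level is B3LYP-D3(BJ)/def2-SVP in the gas phase, the energies are given in electronic energy and a barrier is counted from the complex of the two partners, unless something else is named. For the bonds, the bond orders are of Wiberg's kind, in the IAO basis and the charges are IAO charges.

Where on the way does the transition state lie? The transition state comes at 13% of the stretch of the path in which the bonds change. How high does the step climb to reach it? The calculation gives a barrier that comes to 18.1 kcal/mol in electronic energy above the complex of the two partners at B3LYP-D3(BJ)/def2-SVP in the gas phase. Beside that number stands a barrier that comes to 22.4 kcal/mol in electronic energy above the complex of the two partners at ωB97M-V/def2-TZVP//B3LYP-D3(BJ)/def2-SVP in the gas phase.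

How far have the two new bonds come by the transition state? The two forming bonds have made 24% of their change in bond order at the transition state, on average: by that measure (under 40% early, over 60% late) it is early; where it lies on the way, in per cent of the stretch, is another measure. And which of C1-C2 and C3-C7 has come further there? At the transition state, C1-C2 is less advanced than C3-C7.

Do C1-C2 and C3-C7 change together or one after the other? Along the path C3-C7 changes before C1-C2. At which point of the path does each get to the middle of its change? C3-C7 reaches half of its change at 16% of the stretch of the path in which the bonds change, and C1-C2 reaches half of its change at 72% of that stretch. The path runs in two stages through a single transition state, with no minimum between them.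

Now take a ruler to C3-C7 and C1-C2. The point at 25% of the stretch of the path in which the bonds change has an electronic energy at B3LYP-D3(BJ)/def2-SVP in the gas phase of 15.9 kcal/mol above the complex of the two partners, with 2.81 Å for C1-C2 (bond order 0.20), 1.59 Å for C3-C7 (0.73). C1-C2 is the bond to keep an eye on next. The point at 99% of that stretch has an energy of -14.6 kcal/mol, with 1.62 Å for C1-C2 (bond order 0.91), 1.48 Å for C3-C7 (0.98). The point at 99% of that stretch is not the path's end: its energy stands 38.4 kcal/mol above the minimum at the product end of the path. The whole step has a reaction energy of -53.0 kcal/mol in electronic energy between the minima at the two ends of the path at B3LYP-D3(BJ)/def2-SVP in the gas phase.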